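The forecaster could see the drawn structures, the list of bonds that change, the level of theory and the medium. It could see no energy, no length and no bond order from the calculation. A synthetic chemist starts from the same place, with the drawing on the page.

The step as drawn is `FC(F)(F)[C:5]1=[C:6](c2cccnc2)[CH2:3][C:2](=[O:4])[CH2:7]1>>[O+:4]#[C-:2].FC(F)(F)[C:5]([C:6](c1cccnc1)=[CH2:3])=[CH2:7]`.

The step drawn here, read from left to right, is a cheletropic loss of carbon monoxide from a cyclic ketone to a diene.

The left side is a ring of five atoms with a ketone in it. C2 is the carbonyl carbon, bonded to O4 and to the methylene carbons C3 and C7. C3 is joined to C6, C7 is joined to C5, and C5 and C6 share the ring double bond. C5 carries the trifluoromethyl group and C6 carries a pyridyl ring. C3-C2 and C7-C2 break, and C2 leaves with O4 as carbon monoxide. C3-C6 rises to a double bond, C5-C7 rises to a double bond, and C6-C5 drops to a single bond.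

The forecaster reasoned that no bond forms here, so that the two breaking bonds would have to pay for almost all of the barrier. The new triple bond in carbon monoxide and the new conjugated diene should pay part of that back. The forecaster assumed that the pyridyl group on C6 should ease any radical-like character at C3, and expected that to bring the barrier down somewhat, but the assumption is probably mistaken: C6 would be the middle carbon of the allyl radical, where a group gives little stabilisation. The forecaster judged the trifluoromethyl group on C5 to be mainly a spectator. The forecaster concluded that the barrier would sit slightly below that of the same ring without these two groups.

For the geometry, both ring bonds to C2 should loosen in one motion, but the forecaster expected them to loosen unequally. From its assumption about the pyridyl group, the forecaster reasoned that the pyridyl-bearing carbon C6 would assist the cleavage of C3-C2, and that this bond should be the one stretched further. C7-C2 next to the trifluoromethyl-bearing carbon should lag. The forecaster pictured both bonds as long yet still holding the fragments together, and it thought the carbon-oxygen bond would have only partly shortened. A transition state in the middle of the path, neither early nor late, was what the forecaster expected from that picture.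

Now the calculation. For the energies that come next, barriers are counted from the reactant at its lowest located minimum; unless something else is named they are given in electronic energy with zero-point energy, in the gas phase, at ωB97X-D/def2-TZVP//B3LYP-D3(BJ)/def2-SVP. The calculation gives a barrier of 57.1 kcal/mol in electronic energy with zero-point energy above the reactant at its lowest located minimum at ωB97X-D/def2-TZVP//B3LYP-D3(BJ)/def2-SVP in the gas phase. The blind forecast of 47.0 kcal/mol for the barrier in electronic energy with zero-point energy above the reactant at its lowest located minimum at ωB97X-D/def2-TZVP//B3LYP-D3(BJ)/def2-SVP in the gas phase was 10.1 kcal/mol too low. Between the two sides of the reaction stands a 25.7 kcal/mol reaction energy in electronic energy with zero-point energy between the separate, relaxed molecules of the two sides at ωB97X-D/def2-TZVP//B3LYP-D3(BJ)/def2-SVP in the gas phase.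

Next come the two bonds that must break, beginning on the pyridyl side of the ring. The optimised structures have C3-C2 at 1.53 Å at the reactant end of the path, then C3-C2 at 2.13 Å at the transition state. The forecast of 2.25 Å for C3-C2 was 0.12 Å too long, which counts as a hit. On the trifluoromethyl side the same structures have C7-C2 at 1.53 Å at the reactant end of the path, then C7-C2 at 2.12 Å at the transition state. The forecast of 2.05 Å for C7-C2 was 0.07 Å too short, which counts as a hit.

What remains is how the electrons move along the way. Here charges are IAO charges and bond orders are Wiberg bond orders in the IAO basis, at B3LYP-D3(BJ)/def2-SVP. The path has a single stage, and along the path C3-C2 and C7-C2 change together. The carbonyl carbon appears as C2 with a charge of 0.39 e at the reactant end of the path, then C2 with a charge of 0.22 e at the transition state. The bonds of the coming diene stand at C3-C6 with a bond order of 1.41 and C5-C7 with a bond order of 1.41, next to C6-C5 with a bond order of 1.34. The departing carbonyl shows C2-O4 with a bond order of 2.28. For the breaking pair, the bond order of C3-C2 at the transition state, 0.40, and that of C7-C2, 0.41, are about the same. C3-C2 has covered 59% of the way to its product bond order at the transition state, and C7-C2 has covered 58% of the way to its product bond order. The two breaking bonds have made 58% of their change in bond order on average. On where the saddle point sits along the path, the blind forecast that the transition state would be central holds: this is a central transition state.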